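`CC/[C:1](=[N:4]/[CH2:5]C)[N:8](C)C`

One change only: the group on C1. The ethyl member is `C[CH2:5]/[N:4]=[C:1](/CC)[N:8](C)C`, the amino member is `C[CH2:5]/[N:4]=[C:1](/N)[N:8](C)C`. Everything around that carbon is kept: C1 is double-bonded to N4, N4 carries the methylene C5 of an ethyl group, and C1 also holds the dimethylamino nitrogen N8. The varied group sits directly on a reacting atom, the one that gives up its bond to N8.

The labelled reaction for the ethyl member is `CC/[C:1](=[N:4]/[CH2:5]C)[N:8](C)C>>CC[C:1]#[N:4].C[N:8](C)[CH2:5]C`. Reading the drawing: C5-N8 forms, C5-N4 breaks, N8-C1 breaks, and C1 and N4 are left as a nitrile. The products are `C[CH2:5][N:8](C)C` in both cases, plus `CC[C:1]#[N:4]` or `[N:4]#[C:1]N`. The reacting atoms C1, N4, C5 and N8 make a ring of four atoms at the transition state.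

Questions for myself. How high is a barrier for a four-membered shift like this? What does swapping the group on C1 do to it? Which of the three bonds has changed the furthest at the saddle point, and does the swap alter that?

Conventions before any energy: the level is B3LYP-D3/TZVP in the gas phase and the energies are given in electronic energy, unless something else is named; a barrier is counted from the reactant as the data set optimised it on its own. The energies are the RGD1 data set's own, at B3LYP-D3/TZVP; the set assigned each saddle point to its reaction with a trained classifier and reports no path followed from any of them at a DFT level; bond orders and charges are ours, at B3LYP-D3(BJ)/def2-SVP on the data set's geometries.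

On the barrier, the computed result is that going from the amino member to the ethyl member lowers the barrier in electronic energy at B3LYP-D3/TZVP in the gas phase (above the reactant as the data set optimised it on its own) by 5.1 kcal/mol, from 83.1 kcal/mol to 78.0 kcal/mol.

Now the two saddle points, bond by bond. Note on the measure used: the bond orders are of Wiberg's kind, in the IAO basis, at B3LYP-D3(BJ)/def2-SVP on the data set's geometries. The group stands on C1. The bond to ask about next is N8-C1, set against the other breaking bond. For the ethyl member, C5-N4 is further along than N8-C1 at the transition state of the ethyl member, and C5-N4 at the transition state of the ethyl member, 2.33 Å, is longer than N8-C1, 1.51 Å. For the amino member, at the transition state of the amino member, N8-C1 is less advanced than C5-N4, and C5-N4 at the transition state of the amino member, 2.33 Å, is longer than N8-C1, 1.50 Å.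

Then the two bonds at C5, the carbon handed from N4 to N8. In the ethyl case, C5-N4 is further along than C5-N8 at the transition state of the ethyl member, and C5-N4 at the transition state of the ethyl member, 2.33 Å, is longer than C5-N8, 2.13 Å. In the amino case, at the transition state of the amino member, C5-N8 is less advanced than C5-N4, and C5-N4 at the transition state of the amino member, 2.33 Å, is longer than C5-N8, 2.12 Å.

Setting the two geometries side by side: the two members are about the same in the C5-N8 distance, the C5-N4 distance, the N8-C1 distance, the mean share of their change in bond order that the three forming and breaking bonds have made and the synchronicity, all at the transition state.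

What remains is the product side, where the two nitriles differ by the same group on C1: the reaction energy in electronic energy at B3LYP-D3/TZVP in the gas phase (between the molecules of the two sides, each as the data set optimised it on its own) for the ethyl member, 3.1 kcal/mol, is lower than that for the amino member, 15.5 kcal/mol.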